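Which groups sit on the reacting atoms? In `C[N-:7][N+:2]#[C:5]C(F)(F)F` a methyl group sits on N7, which carries the formal negative charge, and a trifluoromethyl group sits on C5, with the positively charged N2 between them. In `Clc1cccc(C[C:3]#[CH:8])c1` C3 is joined through a methylene group to a benzene ring bearing chlorine, and C8 carries a hydrogen.

What does the step do to these atoms? It is drawn as `C[N-:7][N+:2]#[C:5]C(F)(F)F.Clc1cccc(C[C:3]#[CH:8])c1>>C[n:7]1[n:2][c:5](C(F)(F)F)[cH:8][c:3]1Cc1cccc(Cl)c1`. The step drawn here, read from left to right, is a 1,3-dipolar cycloaddition of a nitrile imine to an alkyne. Two bonds form, C5-C8 and N7-C3, and a ring of five atoms closes in `Cn1nc(C(F)(F)F)cc1Cc1cccc(Cl)c1`.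

What would one expect from these structures alone? The forecaster judged the dipole high in energy and reactive. The forecaster reasoned that bending the linear dipole and the alkyne toward the ring geometry would set the barrier. The forecaster assumed that the trifluoromethyl group would lower the dipole orbitals and help the interaction with the alkyne. The forecaster expected a strongly downhill step, with the charge-separated dipole and an alkyne pi bond converted into two new bonds and a ring.

How high is the barrier? Here energies are given in electronic energy at ωB97M-V/def2-TZVP//B3LYP-D3(BJ)/def2-SVP in the gas phase, unless something else is named, and a barrier is counted from the separated molecules. For the climb to the saddle point the calculation finds a barrier in electronic energy above the separated molecules at ωB97M-V/def2-TZVP//B3LYP-D3(BJ)/def2-SVP in the gas phase that comes to 5.5 kcal/mol. The blind forecast of 11.0 kcal/mol for the barrier in electronic energy above the separated molecules at ωB97M-V/def2-TZVP//B3LYP-D3(BJ)/def2-SVP in the gas phase came out 5.5 kcal/mol too high.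

What becomes of that figure as the kind of energy changes? Zero-point energy comes next, with a barrier in electronic energy with zero-point energy above the separated molecules at ωB97M-V/def2-TZVP//B3LYP-D3(BJ)/def2-SVP in the gas phase that comes to 6.1 kcal/mol. Enthalpy comes after it, with a barrier in enthalpy above the separated molecules at ωB97M-V/def2-TZVP//B3LYP-D3(BJ)/def2-SVP in the gas phase that comes to 5.8 kcal/mol.

The free energy of activation is the difference in free energy between the transition state and the starting molecules, the quantity that governs the rate of a step. Its first value here is a barrier in free energy (harmonic, 1 atm) above the separated molecules at ωB97M-V/def2-TZVP//B3LYP-D3(BJ)/def2-SVP in the gas phase that comes to 20.4 kcal/mol. The treatment of low modes is the next choice, and with it comes a barrier in free energy (low modes after Grimme, 1 atm) above the separated molecules at ωB97M-V/def2-TZVP//B3LYP-D3(BJ)/def2-SVP in the gas phase that comes to 21.0 kcal/mol. The standard state is the last choice, which brings a barrier in free energy (harmonic, 1 M) above the separated molecules at ωB97M-V/def2-TZVP//B3LYP-D3(BJ)/def2-SVP in the gas phase that comes to 18.5 kcal/mol. Both choices at once leave a barrier in free energy (low modes after Grimme, 1 M) above the separated molecules at ωB97M-V/def2-TZVP//B3LYP-D3(BJ)/def2-SVP in the gas phase that comes to 19.1 kcal/mol.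

Where does the step lead? The path ends with a -113.7 kcal/mol reaction energy in electronic energy between the minima at the two ends of the path at ωB97M-V/def2-TZVP//B3LYP-D3(BJ)/def2-SVP in the gas phase. The geometry method gives a -109.9 kcal/mol reaction energy in electronic energy between the minima at the two ends of the path at B3LYP-D3(BJ)/def2-SVP in the gas phase. The separated species show a -119.9 kcal/mol reaction energy in electronic energy between the separate, relaxed molecules of the two sides at ωB97M-V/def2-TZVP//B3LYP-D3(BJ)/def2-SVP in the gas phase. The blind forecast of -72.0 kcal/mol for the reaction energy in electronic energy between the separate, relaxed molecules of the two sides at ωB97M-V/def2-TZVP//B3LYP-D3(BJ)/def2-SVP in the gas phase came out 47.9 kcal/mol too high.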